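Question: how far along its path does the saddle point of this step lie, and does the step go with its class? The bonds that have to be made and broken are read off `CC(=O)c1ccc([Se@:4]([CH2:8][CH3:5])=[O:7])cc1>>[CH2:5]=[CH2:8].CC(=O)c1ccc([Se:4][OH:7])cc1`. H5-O7 forms. H5-C5 breaks. C8-Se4 breaks. As drawn, from left to right, this step is a selenoxide syn elimination. The reactant, `[CH3:5][CH2:8][Se@:4](=[O:7])c1ccc(C(C)=O)cc1`, is a selenoxide: as drawn, Se4 carries three groups, namely O7, doubly bound, an ethyl group attached through C8, and a six-membered benzene ring. In that ring the carbon bonded to Se4 stands para to the carbon that carries an acetyl group. Se4 is drawn as a stereocentre. C8 is the methylene end of the ethyl group and bears two hydrogens besides its bonds to Se4 and C5. C5 is the methyl end and bears H5 and two further hydrogens. At the reacting carbons the step therefore bears hydrogens alone, and the substituted ring stands on Se4. Read along the reacting atoms, the chain runs from O7 through Se4 and C8 to C5 and on to H5, so H5 and O7 sit at the two ends of one chain inside one molecule. H5 passes from C5 to O7 in the same step. C5-C8 is single in the reactant; it rises to a double bond, and the two carbons leave as ethene, `[CH2:5]=[CH2:8]`. The other product, `CC(=O)c1ccc([Se:4][OH:7])cc1`, is a selenenic acid: Se4 keeps the ring, and O7 stands singly bound on Se4 and carries the former H5. The acetyl group and the ring pass through unchanged as drawn, with the same para relation on both sides. One molecule thus gives two. The three forming and breaking bonds, H5-O7, H5-C5 and C8-Se4, are the ones whose progress is wanted along the path. How far a bond has come means the share that it has made of its change in Wiberg bond order between the path's two ends; energies are electronic, at B3LYP-D3(BJ)/def2-SVP, in the gas phase, counted from the minimum at the reactant end of the path. The step has a barrier of 18.6 kcal/mol and a reaction energy of -2.6 kcal/mol. The saddle point has H5-O7 at 1.32 Å (bond order 0.38), H5-C5 at 1.31 Å (bond order 0.51) and C8-Se4 at 2.51 Å (bond order 0.43). There the three forming and breaking bonds have come 47% of their way on the mean; in its class, 73 steps computed alike, the median is 46% and eight of ten lie between 44% and 48%: this step lies at the upper edge of that span, within a point of its end. Cut in two at their median reaction energy, -6.7 kcal/mol, these steps stand so: the more downhill half has its saddle points at a median of 46%, the other half at 47%: within a point of each other: in this class the two halves do not part; this step is of the less downhill half. Three classes computed alike, in the order of their median reaction energies, each with that median and with the median of how far the bonds have come at its saddle points: 32 steps of the kind a 1,3-dipolar cycloaddition of a nitrile ylide to a nitrile: -57.0 kcal/mol, 23%; 32 steps of the kind a cycloreversion of a primary ozonide to a carbonyl oxide and a carbonyl compound: -10.1 kcal/mol, 54%; this step's own class, 73 steps: -6.7 kcal/mol, 46%. Within 2 points of the median of this step's class: there lie eight of ten or more of its steps, and so much a next step of the class has to allow for. B3LYP-D3(BJ)/def2-SVP puts this step's barrier too low: on the same geometries ωB97M-V/def2-TZVP gives 26.4 kcal/mol.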